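`CC1CC1(C)C[CH2:3][OH:2]`

The bonds H3a-H3b, C3-H3a and C3-H3b are the ones to be made and broken in `CC1CC1(C)C[CH2:3][OH:2]>>[H]/[O+:2]=[C-:3]\CC1(C)CC1C.[H][H]`. The steps of its class are taken from two public data sets and computed anew: those in which the same pattern of bonds between the same elements forms, breaks and changes in order. The reactant `CC1CC1(C)C[CH2:3][OH:2]` is a primary alcohol whose two-carbon chain ends at a cyclopropane ring. That three-membered ring bears a methyl group on the carbon that holds the chain and a second methyl group on a neighbouring ring carbon, and its third ring atom is a methylene group. None of the ring's bonds stands among those that change. The reacting atoms are C3, the carbon that bears the hydroxyl group, and O2, the hydroxyl oxygen. C3 carries H3a, H3b, O2 and the methylene carbon that links it to the ring. O2 carries C3 and a hydrogen that has no label in the reaction. Both departing hydrogens therefore stand on one carbon, and the hydrogen on oxygen stays in place. C3-H3a and C3-H3b break, and the new bond H3a-H3b makes the dihydrogen molecule `[H][H]`. C3-O2 rises to a double bond. At the saddle point C3, H3a and H3b form a three-membered ring, and C3-O2 lies outside it. In the other product, `[H]/[O+:2]=[C-:3]\CC1(C)CC1C`, C3 bears no hydrogen: it holds the double bond to O2 and the chain, and it carries a formal negative charge. O2 bears its hydrogen and a formal positive charge, and the two formal charges leave this species neutral overall. Geometries from B3LYP-D3(BJ)/def2-SVP; on them electronic energies in the gas phase, barriers from the minimum at the reactant end of the path. -1.1 kcal/mol: by so much this step's barrier moves from B3LYP/def2-SVP, 87.0 kcal/mol, to B3LYP-D3(BJ)/def2-SVP, 85.9 kcal/mol. Of its class 75 steps are computed alike: for them that move has a median of -0.7 kcal/mol, and eight of ten lie between -0.9 kcal/mol and -0.5 kcal/mol: this step lies under the lower end of that span. What to allow for on a next step of this class computed alike: 0.2 kcal/mol around the barrier at B3LYP/def2-SVP with the class's median added, as in eight of ten or more of these steps. For this step the sum did not come within the allowance: 86.3 kcal/mol, 0.4 kcal/mol from its barrier at B3LYP-D3(BJ)/def2-SVP; with nothing added the two barriers lie 1.1 kcal/mol apart; this step is one of the 75 steps counted.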